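Question: For the step `CCC[B@H-:4](C)[N+:9](C)=[CH2:3]>>CCC[B:4](C)[N:9](C)[CH3:3]`, which bonds change, what does the transition state look like, and how high is the barrier?

Answer: H4-C3 has to form and B4-H4 has to break. As drawn, H4 sits on B4, which also bears a methyl group and a propyl group and carries the formal negative charge. B4 is joined to N9, which bears a methyl group and the formal positive charge and is double-bonded to C3, a methylene end. B4 and C3 are both joined to N9, so H4 travels between two neighbours of the same nitrogen. In the product C3 is a methyl carbon, C3-N9 drops to a single bond, and boron and nitrogen are both drawn neutral. The step drawn here, read from left to right, is a hydride shift from boron to carbon in the Lewis adduct of a borane and an imine. The step starts from the Lewis adduct of the borane and the imine, and the B-N bond stays; the saddle point and the path are computed here for that adduct alone, in the gas phase. Bond orders are Wiberg bond orders in the IAO basis and charges are IAO charges, at B3LYP-D3(BJ)/def2-SVP.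

The drawing leaves three questions open. How far has each of the two bonds come at the saddle point? What becomes of the bonds around N9? Does H4 carry charge on its way across?

The calculation locates a saddle point with a single imaginary frequency of 356i cm-1. Which motion makes up that mode? Of the stretching of the two forming and breaking bonds in the imaginary mode, H4-C3 makes up 98%, and of the stretching of the two forming and breaking bonds in the imaginary mode, B4-H4 makes up 2%. The optimised structure has lengths of 1.90 Å for H4-C3 and 1.27 Å for B4-H4 at the transition state. For comparison, the two ends of the path show B4-H4 at 1.23 Å at the reactant end of the path and H4-C3 at 1.09 Å at the product end of the path.

Now the electronic structure of the saddle point. The two reacting bonds show a bond order of 0.12 for H4-C3 at the transition state and a bond order of 0.75 for B4-H4. Around N9 stand a bond order of 1.52 for C3-N9 and a bond order of 0.59 for B4-N9. As for progress, H4-C3 stands at 12% of its change in bond order, and B4-H4 stands at 21% of its change in bond order.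

On the charge question, the migrating atom has -0.06 e on H4 at the reactant end of the path and -0.01 e on H4 at the transition state. The atom receiving it has -0.07 e on C3 at the reactant end of the path and -0.01 e on C3 at the transition state. The atom it leaves has -0.02 e on B4 at the reactant end of the path and 0.07 e on B4 at the transition state.

Where does the saddle point lie between reactant and product? The two forming and breaking bonds have made 16% of their change in bond order on average, and the transition state is early. Along the path the bonds change in one stage.

How high is the barrier, and where does the step end? For the energies, the level is M06-2X/def2-TZVP//B3LYP-D3(BJ)/def2-SVP in the gas phase, the energies are given in electronic energy and a barrier is counted from the minimum at the reactant end of the path, unless something else is named. The calculation gives a barrier that comes to 29.3 kcal/mol above the minimum at the reactant end of the path, in electronic energy at M06-2X/def2-TZVP//B3LYP-D3(BJ)/def2-SVP in the gas phase. The step closes with a reaction energy that comes to -34.0 kcal/mol between the minima at the two ends of the path, in electronic energy at M06-2X/def2-TZVP//B3LYP-D3(BJ)/def2-SVP in the gas phase.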